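`COC[C:4]#[N+:6][S-:7].CC(C)(C)[C:9]#[CH:1]`

Two new bonds have to be made: C4-C9 forms between the carbon of one triple bond and the substituted carbon of the other, and S7-C1 forms between the sulfur and the terminal carbon of that second triple bond. C4-N6 and C9-C1 go down in order: each is a triple bond in the starting materials as drawn and a bond of the new ring in the product. Nothing breaks outright. The whole change, with its atom labels, runs `COC[C:4]#[N+:6][S-:7].CC(C)(C)[C:9]#[CH:1]>>COC[c:4]1[n:6][s:7][cH:1][c:9]1C(C)(C)C`.

Take the sulfur-bearing molecule, `COC[C:4]#[N+:6][S-:7]`. C4 is triple-bonded to N6, N6 carries a positive charge, and S7, at the end of the chain, carries a negative charge. The other side of C4 holds a methoxymethyl group, with its methylene joined directly to C4.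

The other molecule, `CC(C)(C)[C:9]#[CH:1]`, is tert-butylacetylene. C9 carries the tert-butyl group, with the quaternary carbon of that group joined directly to C9. C1 is the end of the chain and carries one hydrogen.

The product, `COCc1nscc1C(C)(C)C`, is an isothiazole, a five-membered ring of three carbons, one nitrogen and one sulfur. Labelled, it is `COC[c:4]1[n:6][s:7][cH:1][c:9]1C(C)(C)C`, and the ring runs C4, N6, S7, C1, C9 and back to C4. N6 and S7 stay bonded to each other, and their formal charges are gone. The methoxymethyl group stays on C4 and the tert-butyl group stays on C9, so the two groups stand on neighbouring ring carbons. C1 keeps its hydrogen and sits next to S7.

As drawn, this reaction is a 1,3-dipolar cycloaddition of a nitrile sulfide to an alkyne; a card of that class is counted over 59 such reactions that we have computed ourselves, each with a path that joins its two ends; all of them are computed here along the path that bonds the substituted carbon of the alkyne to the carbon end of the dipole, and vary in the group on the nitrile sulfide's carbon and in the group on the triple bond; the same holds of this reaction, which is not one of them. A barrier counts from the separated molecules; all energies are electronic, at ωB97M-V/def2-TZVP//B3LYP-D3(BJ)/def2-SVP in the gas phase. Eight of ten barriers of the card lie between 5.0 kcal/mol and 13.3 kcal/mol; the median, 6.8 kcal/mol, is the estimate for this reaction. How far such an estimate carries, the members show: left out in turn and given the median of the others, they are missed by 3.2 kcal/mol on the mean; for 37% of them the estimate lies within two kcal/mol. This reaction's barrier from the calculation itself is 14.6 kcal/mol. This barrier lies over the upper end of the span in which eight of ten of the card's barriers lie. The estimate is 7.8 kcal/mol too low; this miss is larger than the card's mean error, 3.2 kcal/mol. At the saddle point, C4-C9: between 2.31 Å and 2.45 Å in eight of ten of the card's reactions, 2.40 Å in their median, which is the estimate, 2.43 Å in the calculation, 0.03 Å apart; S7-C1: between 2.55 Å and 2.75 Å in eight of ten of the card's reactions, 2.65 Å in their median, which is the estimate, 2.65 Å in the calculation, 0.00 Å apart. S7-C1 is the longer of the two forming bonds in the card's estimate and in the calculation alike. The saddle point is early, judged by how far the bond changes have come.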